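The question is which bonds have to be made and broken in `Cl[C:2](=[CH2:3])[CH:9]=[O:6].CCO[CH:5]=[CH2:4]>>CCO[C@H:5]1[O:6][CH:9]=[C:2](Cl)[CH2:3][CH2:4]1`, and what barrier this step has. As drawn, from left to right, this step is a hetero-Diels-Alder reaction of a heterodiene with an alkene. The bonds to be made are C3-C4 and O6-C5; the drawing shows no bond that breaks outright, and the other four changes are changes of bond order. The heterodiene is the chlorinated aldehyde, whose four-atom chain runs O6, C9, C2, C3, with double bonds at C9-O6 and C3-C2 and a single bond at C2-C9 between them. C3 is a methylene end, C2 carries the chlorine, and C9 carries the aldehyde hydrogen. The alkene is the ethyl enol ether: C4 is its methylene end, and C5 carries one hydrogen and the ethoxy group, attached through oxygen. C3-C4 forms between the two methylene ends, and O6-C5 forms between the aldehyde oxygen and the carbon bearing the ethoxy group. C3-C2 drops to a single bond, C9-O6 drops to a single bond, and C4-C5 drops to a single bond. C2-C9 rises to a double bond. At the saddle point the reacting atoms form a ring of six atoms, and the shape of the transition state is endo. The product has a new six-membered ring of O6, C9, C2, C3, C4 and C5. In it C5 bears two oxygens, O6 and the ethoxy oxygen, along with its hydrogen and C4, and is drawn with a defined configuration; C2 keeps the chlorine on the new double bond, and C3 and C4 are now methylene groups. Both barriers are electronic energies in the gas phase, counted from the separated molecules, on geometries from B3LYP-D3(BJ)/def2-SVP. This step's barrier is 14.5 kcal/mol at M06-2X/def2-TZVP and 15.6 kcal/mol at ωB97M-V/def2-TZVP: it moves by +1.1 kcal/mol. Among the 153 steps of its class computed alike the median move is +0.4 kcal/mol; between 0.0 kcal/mol and +0.8 kcal/mol lie eight of ten: this step lies over the upper end of that span. Between M06-2X/def2-TZVP and ωB97M-V/def2-TZVP the class's median move is small, +0.4 kcal/mol: on a next step of this class computed alike it is the allowance that counts: 0.4 kcal/mol around the barrier at M06-2X/def2-TZVP with the median added, as in eight of ten or more of these steps. On this step itself 14.5 kcal/mol with the median added gives 14.9 kcal/mol, 0.7 kcal/mol from the 15.6 kcal/mol at ωB97M-V/def2-TZVP: outside that allowance; taken as it is, the barrier at M06-2X/def2-TZVP misses that at ωB97M-V/def2-TZVP by 1.1 kcal/mol; this step is itself among the 153 steps counted.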